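On seeing the two structures, the forecaster thought of a four-centre exchange. The reaction as drawn is `O=[C:1](O)[NH2:3].CO[C:5](C)=[CH2:6]>>CO[C:5](C)([C:1](=O)O)[CH2:6][NH2:3]`. To fix the names, partner A is `[NH2:3][C:1](=O)O`, which bears C1 and N3, and partner B is `[CH2:6]=[C:5](C)OC`, which bears C5 and C6. Reading the drawing: C1-N3 breaks, C5-C1 forms, C6-N3 forms, and C5-C6 drops to a single bond. The reacting atoms C1, N3, C6 and C5 make up a ring of four atoms at the transition state.

The forecaster reasoned that such a four-membered array should pay a heavy price unless polarization helps. To the forecaster the polarization looked awkward. It reasoned that the methoxy group on C5 should make C6 the electron-rich end of the alkene and C5 the end able to carry positive charge. Nitrogen would be expected to leave with the electrons of C1-N3 and to seek the electron-poor end, yet the forecaster thought it was being sent to the electron-rich C6. The carboxyl carbon, in the forecaster's view, could not carry carbanion character well, and the forecaster thought it would still have to attack the cation-like C5. The forecaster argued that the amide-type delocalization in the carbamic acid should stiffen C1-N3 and make its cleavage costly. The forecaster judged that nothing in the product should help the saddle point. The forecaster concluded that the barrier should be very high.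

On geometry, the forecaster expected C1-N3 to be stretched well past its resting length without being severed. The new C5-C1 contact was expected to be still long, since the forecaster pictured the carboxyl carbon approaching a carbon already carrying oxygen and a methyl group. With making and breaking both expected to be about midway, the forecaster guessed a transition state between the two ends.

Now to the optimised saddle point, starting with the carbon-carbon contact. The geometry has C5-C1 at 1.93 Å at the transition state, and the same contact ends as C5-C1 at 1.54 Å at the product end of the path. For this distance, the blind forecast of 2.10 Å for C5-C1 at the transition state is 0.17 Å longer than the calculated value. The bond inside partner A comes next. It starts as C1-N3 at 1.36 Å at the reactant end of the path and stands as C1-N3 at 1.54 Å at the transition state. The forecast of 1.90 Å for C1-N3 is 0.36 Å longer than the calculated value. The third contact of the ring appears as C6-N3 at 1.94 Å.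

How far have the bonds come in electronic terms? A word on definitions: by bond order is meant the Wiberg bond order in the IAO basis, by charge the IAO charge, at B3LYP-D3(BJ)/def2-SVP. For the two new bonds, C5-C1 has covered 49% of the way to its product bond order at the transition state, and C6-N3 has covered 46% of the way to its product bond order. For the bond that is given up, C1-N3 has covered 31% of the way to its product bond order. The alkene itself shows C5-C6 with a bond order of 1.23. Over the whole set, on average the three forming and breaking bonds stand at 42% of their change in bond order. As to where the saddle point sits, the blind forecast that the transition state would be central holds: the saddle point is central. On the sequence, along the path C5-C1 changes before C1-N3, and along the path C1-N3 lags behind C6-N3. The vibration that carries the system over the top has a single imaginary frequency of 774i cm-1.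

That leaves the cost. By convention, energies are given in electronic energy at ωB97M-V/def2-TZVP//B3LYP-D3(BJ)/def2-SVP in the gas phase, unless something else is named, and a barrier is counted from the complex of the two partners. A split of the climb into its parts is available from the separated molecules: the 36.4 kcal/mol of electronic energy to distort partner A, the 17.8 kcal/mol of electronic energy to distort partner B and the electronic interaction energy of 12.4 kcal/mol between them add up to the barrier of 66.6 kcal/mol in electronic energy above the separated molecules at B3LYP-D3(BJ)/def2-SVP in the gas phase. Across the whole step the calculation finds a reaction energy of 8.6 kcal/mol in electronic energy between the minima at the two ends of the path at ωB97M-V/def2-TZVP//B3LYP-D3(BJ)/def2-SVP in the gas phase. From the complex, the climb to the four-membered ring is a barrier in electronic energy above the complex of the two partners at ωB97M-V/def2-TZVP//B3LYP-D3(BJ)/def2-SVP in the gas phase that comes to 79.1 kcal/mol. Against that figure, the blind forecast of 55.0 kcal/mol for the barrier in electronic energy above the complex of the two partners at ωB97M-V/def2-TZVP//B3LYP-D3(BJ)/def2-SVP in the gas phase lies 24.1 kcal/mol under the calculated value.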